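Which groups sit on the atoms that react? One partner is the diazo compound `[CH2:6]=[N+:7]=[N-:5]`. C6 carries two hydrogens and is bonded to N7, and N5 stands at the end of the chain, with a positive formal charge on N7 and a negative one on N5. The other partner is the alkyne `Clc1ccccc1C[C:9]#[CH:2]`. C2 carries one hydrogen, and C9 carries a methylene group that links it to a benzene ring, with a chlorine on the ring carbon next to the point of attachment.

What stands on the other side? One molecule, `Clc1ccccc1C[C:9]1=[CH:2][CH2:6][N:7]=[N:5]1`, with a ring of five atoms: C9, C2, C6, N7 and N5.

The step drawn here, read from left to right, is a 1,3-dipolar cycloaddition of a diazo compound to an alkyne.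

Which bonds are new? C6-C2 forms, joining the carbon of the diazo compound to the hydrogen-bearing alkyne carbon. N5-C9 forms, joining the end nitrogen to the alkyne carbon that bears the methylene group.

Which bonds are gone? As drawn, no bond is lost outright. C6-N7 drops to a single bond, and C2-C9, triple in the alkyne, is a double bond in the product.

What do the reacting atoms carry in the product? C6 is a saturated ring carbon, and N5 and N7 bear no formal charge.

Electronic energies in the gas phase are used throughout; by reaction energy is meant the difference between the separate, relaxed molecules of the two sides; the geometries come from B3LYP-D3(BJ)/def2-SVP and stay the same at both levels. At M06-2X/def2-TZVP this step's reaction energy is -53.2 kcal/mol; at ωB97M-V/def2-TZVP it is -58.0 kcal/mol: a shift of -4.8 kcal/mol. For this class (479 counted steps), shifts run from -6.2 kcal/mol to -4.4 kcal/mol in eight cases of ten, with a median of -5.3 kcal/mol; among those counted, this step lies inside that span. Given a further step of the class, the reaction energy at ωB97M-V/def2-TZVP is estimated as the one at M06-2X/def2-TZVP less 5.3 kcal/mol, usually to within 0.9 kcal/mol, that span's farthest reach from its median; such a margin covers the move from one level to the other and says nothing of the error left at the second. Applied to this step, the rule turns -53.2 kcal/mol into -58.5 kcal/mol (less 5.3 kcal/mol); the calculation at ωB97M-V/def2-TZVP has -58.0 kcal/mol, a gap of 0.5 kcal/mol, inside the margin.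

How often such an estimate holds was counted on some computed cases of the class; for further cases it may hold less often.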